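The starting ether `Cl/[CH:4]=[CH:6]\[O:8][CH2:5][CH:1]=[CH2:7]` carries an allyl group on one side of O8 and a chlorovinyl group on the other. The chlorine sits on C4, the outer carbon of the vinyl unit, and it stands cis to O8 across the double bond to C6. The allyl carbons C5, C1 and C7 bear only hydrogen.

Which bonds must change? C4-C7 forms and O8-C5 breaks. In the drawn structures C6-O8 rises to a double bond, giving the aldehyde, and C5-C1 rises to a double bond as well. C4-C6 drops to a single bond, and C1-C7 drops to a single bond. The whole change reads `Cl/[CH:4]=[CH:6]\[O:8][CH2:5][CH:1]=[CH2:7]>>Cl[C@@H:4]([CH2:7][CH:1]=[CH2:5])[CH:6]=[O:8]`.

Where is the fork? Both paths change these same bonds, and in both the reacting atoms form a ring of six atoms at the transition state. The ring can take a chair shape or a boat shape. The chair path ends at `[CH2:5]=[CH:1][CH2:7][C@H:4](Cl)[CH:6]=[O:8]` and the boat path at `[CH2:5]=[CH:1][CH2:7][C@@H:4](Cl)[CH:6]=[O:8]`, which are mirror images, with C4 the new stereocentre. The hand drawn is arbitrary, since the ether is achiral and each path gives both enantiomers.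

What would one expect from the structures alone? The forecaster reasoned that a chair ring should keep the partly made and partly broken bonds staggered. It reasoned that a boat ring would eclipse them and would bring the two ends across the ring near each other. The forecaster thought that the bare allyl part would change nothing in this. The chlorine was expected to take a pseudo-axial place in the chair at a mild price, and it was thought to add to the eclipsing in the boat. The forecaster judged that the chair path would have the lower barrier, and it expected the usual chair-boat margin of simple open-chain ethers, trimmed somewhat for the small substituents.

For the energies, what follows is electronic energy at ωB97M-V/def2-TZVP on geometries from B3LYP-D3(BJ)/def2-SVP in the gas phase wherever nothing else is named, with each barrier counted from the reactant at its lowest located minimum. On the two barriers, the blind forecast that the chair path would have the lower barrier holds: the barrier in electronic energy above the reactant at its lowest located minimum at ωB97M-V/def2-TZVP//B3LYP-D3(BJ)/def2-SVP in the gas phase on the chair path, 31.9 kcal/mol, is lower than that on the boat path, 35.9 kcal/mol. The blind forecast of 4.0 kcal/mol for the gap by which the chair path would lie below the other, both barriers taken in electronic energy above the reactant at its lowest located minimum at ωB97M-V/def2-TZVP//B3LYP-D3(BJ)/def2-SVP in the gas phase, came out exactly right, which counts as a hit.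

How do the paths stand to each other? In the calculation, the barrier in electronic energy above the reactant at its lowest located minimum at ωB97M-V/def2-TZVP//B3LYP-D3(BJ)/def2-SVP in the gas phase of the chair path lies 4.0 kcal/mol below that of the boat path. By these barriers the chair path is favoured over the boat path, of the paths computed. On the product side, the reaction energy in electronic energy between the separate, relaxed molecules of the two sides at ωB97M-V/def2-TZVP//B3LYP-D3(BJ)/def2-SVP in the gas phase on the boat path, -19.4 kcal/mol, and that on the chair path, -19.4 kcal/mol, are about the same.

What do the two transition states share? For the terms that come next, charges are IAO charges and bond orders are Wiberg bond orders in the IAO basis, at B3LYP-D3(BJ)/def2-SVP. Along the path, the transition state is central in both paths. In the computed structures at the chair transition state, C4-C7 is less advanced than O8-C5, and at the boat transition state, C4-C7 is less advanced than O8-C5. Beyond that, the two paths are about the same in the mean share of their change in bond order that the two forming and breaking bonds have made, the charge on C4, the charge on O8, the charge on C5 and the charge on C7, all at the transition state.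

In what do they differ? As a measure of how evenly the six bonds change, the synchronicity at the boat transition state, 0.59, is smaller than that at the chair transition state, 0.66.

What does the level of the geometries give for the two barriers? There the barrier in electronic energy above the reactant at its lowest located minimum at B3LYP-D3(BJ)/def2-SVP in the gas phase on the boat path, 28.8 kcal/mol, is higher than that on the chair path, 26.4 kcal/mol.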